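`Cl[C:9]#[N+:3][O-:4].CC(=O)[C:7]1=[CH:2]C(=O)C=CC1=O>>CC(=O)[C@@:7]12C(=O)C=CC(=O)[C@@H:2]1[C:9](Cl)=[N:3][O:4]2`

`Cl[C:9]#[N+:3][O-:4].O=C1C=CC(=O)[CH:2]=[C:7]1Cl>>O=C1C=CC(=O)[C@@H:2]2[C:9](Cl)=[N:3][O:4][C@:7]12Cl`

As drawn, from left to right, either reaction is a 1,3-dipolar cycloaddition of a nitrile oxide to an alkene.

One change separates the two drawings: the group on C7 of the quinone is an acetyl group in the acetyl member and a chlorine atom in the chloro member. Everything else is shared. The nitrile oxide is the same small molecule in both, `[O-:4][N+:3]#[C:9]Cl`: chlorine on C9, a triple bond C9-N3, and O4 on N3, with the formal plus charge on N3 and the formal minus charge on O4. The alkene partner is a six-membered quinone ring with two ring carbonyls and two ring carbon-carbon double bonds. One of these is C2-C7, where C2 carries a hydrogen and C7 the varied group. The other double bond stays as drawn.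

Two bonds form in both reactions: C9-C2 and O4-C7. C2-C7 drops to a single bond. C9-N3 is drawn triple in the nitrile oxide and double in the product. The varied group stands directly on an atom that gains a bond: C7, which takes O4. Its ring neighbour C2 takes C9.

Each product is bicyclic: a new ring of five atoms, C7, C2, C9, N3 and O4, fused to the six-membered ring along C2-C7. C9 keeps its chlorine and is double-bonded to N3, C2 keeps its hydrogen, and C7 holds O4 and the varied group. Both ring carbonyls remain.

Which barrier is the lower is said only for gaps over 1.0 kcal/mol; the two barriers have one kind of zero: the separated molecules; electronic energy and the gas phase hold for every barrier here; the geometries come from B3LYP-D3(BJ)/def2-SVP for both levels.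

At M06-2X/def2-TZVP, the acetyl member has a barrier of 5.6 kcal/mol and the chloro member one of 10.4 kcal/mol, a gap of 4.8 kcal/mol with the acetyl member as the lower.

The barriers at ωB97M-V/def2-TZVP are 2.2 kcal/mol for the acetyl member and 6.8 kcal/mol for the chloro member; the gap is 4.6 kcal/mol, and the lower barrier is the acetyl member's.

From M06-2X/def2-TZVP to ωB97M-V/def2-TZVP the acetyl member's barrier moves by -3.4 kcal/mol and the chloro member's by -3.6 kcal/mol; the gap, the chloro member's barrier less the acetyl member's, goes from +4.8 kcal/mol to +4.6 kcal/mol: a move of 0.2 kcal/mol.

For the 865 pairs counted in this class, which 961 reactions make up, the median size of a barrier's move is 3.1 kcal/mol, that of a gap's move 0.2 kcal/mol; 0.6 kcal/mol or less holds for eight of ten gaps; where the gap is called at M06-2X/def2-TZVP, in 479 pairs, the order holds at ωB97M-V/def2-TZVP in 462, turns in none and is too close to call in 17; this pair is one of those counted.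

Should a further pair of this class come up, the gap at M06-2X/def2-TZVP stands for the gap at ωB97M-V/def2-TZVP, give or take 0.6 kcal/mol in eight cases of ten; the barriers themselves move at least twice as far: 3.1 kcal/mol in the median against 0.2 kcal/mol; these numbers leave aside how near either level comes to the truth.

This pair's own move of the gap, 0.2 kcal/mol, lies within the 0.6 kcal/mol of eight in ten; the order of the two holds, with the acetyl member the lower at M06-2X/def2-TZVP as at ωB97M-V/def2-TZVP.

How often such an estimate holds was counted on some computed cases of the class; for further cases it may hold less often.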